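`C[C:5]1=[C:3](F)[CH2:8]O[CH2:6]1`

On the board we have two bonds to break, H8-C8 and C6-H6, and one to make, H8-H6, and the step as drawn is `C[C:5]1=[C:3](F)[CH2:8]O[CH2:6]1>>C[c:5]1[c:3](F)[cH:8]o[cH:6]1.[H][H]`. As drawn, from left to right, this step is a loss of dihydrogen from a five-membered ring (a 1,4-elimination across the ring).

Let us walk round the ring of the left-hand structure: C5, C3, C8, the ring oxygen, C6, and back to C5. C5 carries the methyl group and C3 carries the fluorine, and those two atoms share the one double bond of the ring. C8 and C6 are the two carbons bonded to the oxygen, and each of them holds two hydrogens as drawn. H8 is one of the pair on C8, and H6 is one of the pair on C6. Each of these carbons keeps its other hydrogen on the right-hand side. So H8 and H6 start on different carbons and end up bonded to each other, in a molecule of their own.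

The carbon skeleton has to answer for this as well. Write the right-hand ring with localised double bonds, and C8-C3 rises to a double bond, C5-C6 rises to a double bond, and C3-C5 drops to a single bond. The fluorine, the methyl group and the ring oxygen stay where they are on the drawing.

Before we follow the path, we put our conventions on the board. The level is B3LYP-D3(BJ)/def2-SVP in the gas phase and the energies are given in electronic energy, unless something else is named; a barrier is counted from the minimum at the reactant end of the path. The bond orders are of Wiberg's kind, in the IAO basis and the charges are IAO charges.

We start with the carbon-hydrogen bonds. Do H8-C8 and C6-H6 change together, or one after the other? Along the path H8-C8 and C6-H6 change together. Which of the two has come further at the transition state? H8-C8 and C6-H6 are about equally far along at the transition state.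

Where on the way does the transition state lie? The transition state lies at 38% of the stretch of the path in which the bonds change. And how far have the bond changes come there? Judged by how far the bond changes have come at the transition state, 49% on average (under 40% early, over 60% late), the transition state is central; the per cent of the stretch says where it lies on the way, which is another measure. How high do we have to go to reach it? The calculation gives a barrier of 53.9 kcal/mol in electronic energy above the minimum at the reactant end of the path at B3LYP-D3(BJ)/def2-SVP in the gas phase. Beside it we write a barrier of 57.2 kcal/mol in electronic energy above the minimum at the reactant end of the path at ωB97M-V/def2-TZVP//B3LYP-D3(BJ)/def2-SVP in the gas phase.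

We keep H8-H6, H8-C8 and C6-H6 in view, and at 50% of the stretch of the path in which the bonds change the electronic energy at B3LYP-D3(BJ)/def2-SVP in the gas phase is 50.8 kcal/mol above the minimum at the reactant end of the path, with H8-H6 at 0.90 Å (bond order 0.64), H8-C8 at 1.66 Å (0.27), C6-H6 at 1.65 Å (0.28).

Our eyes stay on the hydrogens H8 and H6 and on the carbons C8 and C6, and at 97% of that stretch the energy is 28.2 kcal/mol, with H8-H6 at 0.77 Å (bond order 0.93), H8-C8 at 2.12 Å (0.05), C6-H6 at 2.11 Å (0.05).

At 97% of that stretch the path is not yet at its end: the energy there lies 12.2 kcal/mol above the minimum at the product end of the path. The step comes out with a 16.0 kcal/mol reaction energy in electronic energy between the minima at the two ends of the path at B3LYP-D3(BJ)/def2-SVP in the gas phase.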